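`COC(OC)c1cc[c:9](-[c:1]2[n:7][o:6][c:5](=O)[o:2]2)cc1`

C9 is a carbon of a benzene ring, and para to it stands a carbon bearing two methoxy groups and one hydrogen. C9 also carries C1, a member of a second ring. That ring has five members, running from C1 through N7, O6 and C5 to O2 and back to C1. C5 bears a carbonyl oxygen outside the ring, and C1 bears the benzene ring. The reactant is `COC(OC)c1ccc(-c2noc(=O)o2)cc1`.

The step as drawn is `COC(OC)c1cc[c:9](-[c:1]2[n:7][o:6][c:5](=O)[o:2]2)cc1>>COC(OC)c1cc[c:9]([N:7]=[C:1]=[O:2])cc1.O=[C:5]=[O:6]`. As drawn, from left to right, this step is a loss of carbon dioxide from a dioxazolone to an isocyanate (the Lossen type).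

Which bonds break? Three do. C9-C1 breaks, and it lies outside the five-membered ring. N7-O6 breaks, and C5-O2 breaks, and these two lie in that ring. The ring is cut at two places and falls into two fragments: one holds O2, C1 and N7, the other holds O6, C5 and the carbonyl oxygen.

Which bond forms between atoms that were apart? C9-N7 forms. In the reactant, C9 and N7 are both bonded to C1, and here they become direct neighbours.

What happens to the bonds that stay? C1-O2 rises to a double bond, and O6-C5 rises to a double bond.

What is new in the products? The benzene ring now bears nitrogen at C9, as the isocyanate group of `COC(OC)c1ccc(N=C=O)cc1`, and the carbon with the two methoxy groups stands unchanged para to it. C5 and its two oxygens leave as `O=C=O`.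

Geometries from B3LYP-D3(BJ)/def2-SVP; on them electronic energies in the gas phase, barriers from the reactant at its lowest located minimum. 42.1 kcal/mol at B3LYP-D3(BJ)/def2-SVP, 37.6 kcal/mol at B3LYP-D3(BJ)/def2-TZVP: this step's barrier moves by -4.5 kcal/mol between the two. Eight of ten of the 132 steps of its class computed alike show a move between -4.5 kcal/mol and -3.1 kcal/mol, with a median of -3.9 kcal/mol: this step lies at the lower edge of that span. The barrier at B3LYP-D3(BJ)/def2-SVP with the class's median added came within 0.8 kcal/mol of the barrier at B3LYP-D3(BJ)/def2-TZVP in eight of ten or more of these steps: allow for as much on a next step of the class. Held against this step: the sum, 38.2 kcal/mol, lies 0.6 kcal/mol from the barrier at B3LYP-D3(BJ)/def2-TZVP, 37.6 kcal/mol: inside the allowance. On the same geometries the more reliable ωB97M-V/def2-TZVP gives this step a barrier of 44.9 kcal/mol.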